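`COC(OC)[C:6]#[N+:7][CH-:10][C:5](C)=[C:4](C)[CH3:9]>>COC(OC)/[CH:6]=[N:7]/[CH:10]=[C:5](/C)[C:4](C)=[CH2:9]`

`C[C:4]([CH3:9])=[C:5](C)[CH-:10][N+:7]#[C:6]C#N>>C[C:4](=[CH2:9])/[C:5](C)=[CH:10]\[N:7]=[CH:6]\C#N`

Each of the two reactions drawn here, read from left to right, is a [1,6] shift of hydrogen from a methyl group, cis to the dipole on the far carbon of the vinyl group, to the nitrile carbon of a C-vinyl nitrile ylide, giving a 2-azatriene.

The dimethoxymethyl member and the cyano member share the whole chain from N7 outwards. N7 carries the formal positive charge and is joined to C10, a carbon with one hydrogen and the formal negative charge. C10 is joined to C5, which bears a methyl group and is double-bonded to C4. C4 bears two methyl groups, and one of them is C9, the carbon that holds H9. On the other side of N7 stands the nitrile carbon C6, triple-bonded to N7. The bond changes are the same in both members: H9-C9 breaks and H9-C6 forms. In the same step, C9-C4 rises to a double bond, C5-C10 rises to a double bond and C4-C5 drops to a single bond. The one group that differs sits on C6, directly on the atom that gains the bond to H9: a carbon with two methoxy groups and a hydrogen in the dimethoxymethyl member, a cyano group in the cyano member. Each product is a neutral open chain with a methylene end at C9, and C6 holds the former H9 beside its group and a double bond to N7.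

One set of geometries, from B3LYP-D3(BJ)/def2-SVP, serves both kinds of energy, and the harmonic frequencies come from there too; gaps of 1.0 kcal/mol or less are left uncalled; the barriers are given at B3LYP-D3(BJ)/def2-SVP, in the gas phase, all of them; both members' barriers are counted from the reactant at its lowest located minimum; 298.15 K and 1 atm, ideal gas, are the conditions of the free energies. In electronic energy the calculation gives 12.6 kcal/mol for the dimethoxymethyl member and 13.9 kcal/mol for the cyano member; the dimethoxymethyl member's is the lower by 1.3 kcal/mol. In free energy one finds a barrier of 11.4 kcal/mol for the dimethoxymethyl member and of 13.5 kcal/mol for the cyano member; the dimethoxymethyl member's is the lower by 2.1 kcal/mol. The dimethoxymethyl member's barrier moves by -1.2 kcal/mol from electronic energy to free energy, the cyano member's by -0.4 kcal/mol; with its sign, as the cyano member's barrier less the dimethoxymethyl member's, the gap reads +1.3 kcal/mol and then +2.1 kcal/mol: a move of 0.8 kcal/mol. With 162 pairs of 148 reactions of this class counted, a single barrier moves by a median of 0.7 kcal/mol, the gap of a pair by a median of 0.4 kcal/mol, signs left aside; eight of ten gaps stay within 0.8 kcal/mol; 55 of the pairs have a gap that is called in electronic energy: in free energy the order is kept in 45 of these, turned round in none and too close to call in 10; this pair is one of those counted. As for a further pair of this class, the gap in electronic energy stands for the gap in free energy, give or take 0.8 kcal/mol in eight cases of ten; a barrier by itself moves by 0.7 kcal/mol in the median, more than a gap (0.4 kcal/mol) but less than twice as far; none of these numbers says how accurate the harmonic treatment is. This pair's own move of the gap, 0.8 kcal/mol, lies within the 0.8 kcal/mol that covers eight cases of ten; the order of the two holds, with the dimethoxymethyl member the lower in electronic energy as in free energy.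

How often such an estimate holds was counted on some computed cases of the class; for further cases it may hold less often.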